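Read from the drawing, the reactant `C[C@H:6]([C:5]#N)[C@H:4](O)[CH:3]=O` is a short carbon chain with a function on every position. C6 carries a methyl group and the cyano group, whose carbon is C5. Its neighbour C4 carries a hydroxyl group and the formyl group, whose carbon is C3. The two carbons that leave the chain, C5 and C3, thus sit on adjacent atoms, each one bond away from the C4-C6 link.

The products show what has to happen. In `C/[CH:6]=[CH:4]/O` the chain atoms C6 and C4 remain, with the methyl group and the hydroxyl group still attached. In `N#[C:5][CH:3]=O` the cyano carbon is joined directly to the formyl carbon. C4-C3 breaks and C6-C5 breaks, C3-C5 forms, and C4-C6 rises to a double bond. At the saddle point the reacting atoms C3, C4, C6 and C5 form a ring of four atoms. The whole step is `C[C@H:6]([C:5]#N)[C@H:4](O)[CH:3]=O>>C/[CH:6]=[CH:4]/O.N#[C:5][CH:3]=O`.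

The saddle point and the minima on both sides of it were optimised at B3LYP-D3(BJ)/def2-SVP. Each of the other levels discussed below is a single point on those structures. Two questions are open for a case of this kind. How high is the barrier for exchanging two carbon-carbon bonds across a ring of four atoms? And by how much does the answer depend on the level that is named with it? What is presented concerns these levels and this one saddle point only.

A convention is needed for the energies: the level is B3LYP-D3(BJ)/def2-SVP in the gas phase and the energies are given in electronic energy, unless something else is named; a barrier is counted from the minimum at the reactant end of the path.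

The shifts are taken in turn, beginning with the level that keeps the basis set of the optimisation. Here, set against B3LYP-D3(BJ)/def2-SVP, B3LYP/def2-SVP//B3LYP-D3(BJ)/def2-SVP moves the barrier, counted from the minimum at the reactant end of the path, by 0.2 kcal/mol, which counts as about the same, both in electronic energy in the gas phase. The next level differs from that of the optimisation in two respects, and set against B3LYP-D3(BJ)/def2-SVP, M06-2X/def2-TZVP//B3LYP-D3(BJ)/def2-SVP raises the barrier, counted from the minimum at the reactant end of the path, by 4.4 kcal/mol, both in electronic energy in the gas phase. For the remaining level, set against B3LYP-D3(BJ)/def2-SVP, ωB97M-V/def2-TZVP//B3LYP-D3(BJ)/def2-SVP raises the barrier, counted from the minimum at the reactant end of the path, by 4.1 kcal/mol, both in electronic energy in the gas phase.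

The absolute values come in the same order of levels. As for the height of the step, keeping the structures of the saddle point and of the minima on both sides as B3LYP-D3(BJ)/def2-SVP gave them, the barrier in electronic energy above the minimum at the reactant end of the path in the gas phase is 74.6 kcal/mol at B3LYP-D3(BJ)/def2-SVP, 74.9 kcal/mol at B3LYP/def2-SVP, 79.0 kcal/mol at M06-2X/def2-TZVP and 78.8 kcal/mol at ωB97M-V/def2-TZVP.

The reaction energies are treated separately, since they refer to the two end minima of the path. The geometry's own level yields a reaction energy of 27.3 kcal/mol in electronic energy between the minima at the two ends of the path at B3LYP-D3(BJ)/def2-SVP in the gas phase. The first single point has a reaction energy of 26.3 kcal/mol in electronic energy between the minima at the two ends of the path at B3LYP/def2-SVP//B3LYP-D3(BJ)/def2-SVP in the gas phase. Then comes a reaction energy of 30.0 kcal/mol in electronic energy between the minima at the two ends of the path at M06-2X/def2-TZVP//B3LYP-D3(BJ)/def2-SVP in the gas phase. The series closes with a reaction energy of 30.7 kcal/mol in electronic energy between the minima at the two ends of the path at ωB97M-V/def2-TZVP//B3LYP-D3(BJ)/def2-SVP in the gas phase.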